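A: On seeing `C[c:4]1[cH:11][nH:8][c:7]([CH3:6])[cH:5]1` go to `C=C1C=C(C)C=N1` and `[H][H]`, the forecaster thought at once of a dihydrogen elimination in which both hydrogens should leave in a single event.

B: Which hydrogens, read off the drawing?

A: H8 stands on the ring nitrogen N8. H6 belongs to the methyl carbon C6, and C6 hangs on C7, the ring carbon next to N8. C6-H6 breaks, N8-H8 breaks, and H6-H8 forms. The reacting atoms H6, C6, C7, N8 and H8 close a ring of five.

B: And the reasoning toward a barrier?

A: The forecaster reasoned that the reactant would give up the special stability of its ring. It reasoned that two strong bonds to hydrogen would be traded for a single new one. The forecaster argued that the step should therefore cost energy overall. It also expected an extra price of the elimination itself, since the two hydrogens would have to come close while the heavy atoms reorganise. From this the forecaster concluded that the barrier should be high.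

B: And the place of the saddle point?

A: The forecaster inferred from the expected energy cost that the transition state should be late. It expected H6-H8 to be almost made there and C6-H6 to be substantially stretched.

B: Then the geometry. Where do the bonds start?

A: The calculation gives a C6-H6 distance of 1.10 Å at the reactant end of the path and an N8-H8 distance of 1.01 Å. At the saddle point it finds lengths of 0.95 Å for H6-H8 and 1.71 Å for C6-H6 and 1.49 Å for N8-H8 at the transition state. The free molecule at the end has an H6-H8 distance of 0.77 Å at the product end of the path.

B: How far have the bonds gone, counted in bond order?

A: A word on the measure: the charges are IAO charges and the bond orders are of Wiberg's kind, in the IAO basis, at B3LYP-D3(BJ)/def2-SVP. By that measure the three forming and breaking bonds have made 61% of their change in bond order on average at the transition state. For the two bonds to hydrogen that are given up, the bond order of C6-H6 at the transition state, 0.34, and that of N8-H8, 0.34, are about the same. The calculation also finds that along the path the bonds change in one stage.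

B: Does the ring take part at that point?

A: The calculation shows C6-C7 with a bond order of 1.33 at the transition state and C11-N8 with a bond order of 1.46.

B: What do the two hydrogens carry?

A: H6 begins with a charge of 0.13 e on H6 at the reactant end of the path and H8 with a charge of 0.27 e on H8. At the saddle point the calculation gives a charge of -0.08 e on H6 at the transition state and a charge of 0.13 e on H8.

B: Now the energies. What is the convention?

A: Throughout, barriers are counted from the minimum at the reactant end of the path; unless something else is named they are given in electronic energy, in the gas phase, at M06-2X/def2-TZVP//B3LYP-D3(BJ)/def2-SVP. The calculation gives a 103.4 kcal/mol barrier in electronic energy above the minimum at the reactant end of the path at M06-2X/def2-TZVP//B3LYP-D3(BJ)/def2-SVP in the gas phase. For the whole step it gives a reaction energy of 48.6 kcal/mol in electronic energy between the minima at the two ends of the path at M06-2X/def2-TZVP//B3LYP-D3(BJ)/def2-SVP in the gas phase.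

B: Does the height depend on the functional?

A: On that point, the same saddle point gives a barrier in electronic energy above the minimum at the reactant end of the path in the gas phase of 94.2 kcal/mol at B3LYP-D3(BJ)/def2-SVP, 102.5 kcal/mol at ωB97M-V/def2-TZVP and 103.4 kcal/mol at M06-2X/def2-TZVP.

B: Then the guesses, one at a time. The height?

A: On the barrier, the blind forecast of 78.0 kcal/mol for the barrier in electronic energy above the minimum at the reactant end of the path at M06-2X/def2-TZVP//B3LYP-D3(BJ)/def2-SVP in the gas phase came out 25.4 kcal/mol too low.

B: The position of the saddle point?

A: Here the blind forecast that the transition state would be late holds: the saddle point is late.

B: The new bond between the hydrogens?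

A: For that distance, the blind forecast of 0.95 Å for H6-H8 at the transition state came out exactly right, which counts as a hit.

B: And the bond from the methyl carbon?

A: There the forecast of 1.55 Å for C6-H6 came out 0.16 Å too short.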